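The propyl member: `CCC[CH2:8][S:6][S@:5](C(C)(C)C)=[O:9]>>CCC[CH:8]=[S:6].CC(C)(C)[S:5][OH:9]`. The phenyl member: `CC(C)(C)[S@@:5](=[O:9])[S:6][CH2:8]c1ccccc1>>CC(C)(C)[S:5][OH:9].c1ccc([CH:8]=[S:6])cc1`. The pair shown is made of two reactions of a single class: from left to right as drawn, a syn elimination of a thiosulfinate over five centres, giving a thiocarbonyl compound and a sulfenic acid each time.

The propyl member and the phenyl member differ in one thing, the group on C8: a propyl group in the propyl member, a phenyl group in the phenyl member. On the left-hand side of each reaction stands one molecule, a thiosulfinate, in which C8 is bonded to H8 and S6, S6 to S5, and S5 to O9 by a double bond. The right-hand side holds two molecules: a thiocarbonyl compound containing C8 and S6, and a sulfenic acid containing S5, O9 and H8. In both reactions the right-hand side has a new H8-O9 bond, and the H8-C8 and S6-S5 bonds are gone. C8-S6 rises to a double bond, and S5-O9 drops to a single bond. On both sides the changed group is bonded directly to C8, an atom whose bonds change. S6 is next to C8 on both sides, as H8 is on the left-hand side, and S5 and O9 lie further off from the group.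

Right-hand side less left-hand side, taken between the separate, relaxed molecules of the two sides: that is either member's reaction energy; the structures of reactants and products were optimised once, in the gas phase, and both media use them; only the medium changes; the reaction energies stay electronic and at B3LYP-D3(BJ)/def2-SVP; lower means more negative or less positive, and a lower member is named only where the two differ by more than 1.0 kcal/mol. The reaction energies in the gas phase are 18.3 kcal/mol (the propyl member) and 13.6 kcal/mol (the phenyl member); the phenyl member's reaction energy is the lower of the two, by 4.7 kcal/mol. The propyl member has a reaction energy of 15.5 kcal/mol in a conductor-like polarizable continuum model of acetonitrile, the phenyl member one of 11.4 kcal/mol; the phenyl member's reaction energy is the lower of the two, by 4.1 kcal/mol. The difference, the phenyl member's reaction energy less the propyl member's, is itself a reaction energy: that of a formal exchange, the phenyl member's reaction run forwards and the propyl member's run backwards. The shifts from the gas phase to the conductor-like model of acetonitrile are -2.8 kcal/mol (the propyl member) and -2.2 kcal/mol (the phenyl member); the difference was -4.7 kcal/mol and becomes -4.1 kcal/mol: a change of 0.6 kcal/mol. For 64 pairs from 51 reactions of the class, this change of medium shifts a reaction energy by 2.3 kcal/mol and the difference within a pair by 0.5 kcal/mol, median sizes; in eight pairs out of ten the difference changes by at most 1.2 kcal/mol; a lower member can be named in the gas phase in 52 pairs: in the conductor-like model of acetonitrile the same member is lower in 47, the other in none, and the call is too close in 5; this pair is part of that count. Given a further pair from this class, take the difference as it stands in the gas phase and use that value in the conductor-like model of acetonitrile: eight pairs out of ten stay within 1.2 kcal/mol; the lower member stays the lower in 47 of 52 pairs that can be ranked; for a single reaction energy the median shift is 2.3 kcal/mol, two times the difference's 0.5 kcal/mol or more; the accuracy of the continuum model is not what these counts test. This pair's own difference changes by 0.6 kcal/mol between the two settings, within the rule's 1.2 kcal/mol; the ranking is the same both times: the phenyl member lies lower in the gas phase and in the conductor-like model of acetonitrile.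

How often such an estimate holds was counted on some computed cases of the class; for further cases it may hold less often.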